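What sits at the atoms that react? The diazo compound `CC(C)(C)OC(=O)[CH:8]=[N+:1]=[N-:2]` has the chain C8, N1, N2. C8 bears one hydrogen atom and the carbonyl carbon of a tert-butyl ester group. As drawn, N1 carries a positive formal charge and N2, the outer nitrogen, a negative one. The partner `Br[C:5]#[CH:6]` is a two-carbon alkyne: C5 bears a bromine atom, C6 bears a hydrogen atom, and a triple bond joins the two carbons.

The reaction as drawn is `CC(C)(C)OC(=O)[CH:8]=[N+:1]=[N-:2].Br[C:5]#[CH:6]>>CC(C)(C)OC(=O)[C@@H:8]1[N:1]=[N:2][C:5](Br)=[CH:6]1`.

As drawn, from left to right, this step is a 1,3-dipolar cycloaddition of a diazo compound to an alkyne.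

Which atoms of the two molecules meet? The labels pair the two ends of the three-atom chain with the two alkyne carbons. C8, the carbon with the ester group, meets C6, the carbon with the hydrogen atom, and the C8-C6 bond forms. N2 meets C5, the carbon with the bromine atom, and the N2-C5 bond forms. Two bonds form, and none breaks.

What happens to the bonds already present? C8-N1, drawn double in the diazo compound, drops to a single bond. C6-C5, drawn triple in the alkyne, drops to a double bond. N1 and N2 are joined by a double bond on both sides of the arrow as drawn. The ester group and the carbon-bromine bond are drawn alike on both sides.

What is new in the product? `CC(C)(C)OC(=O)[C@H:8]1[CH:6]=[C:5](Br)[N:2]=[N:1]1` holds a five-membered ring of C8, N1, N2, C5 and C6. C8 is now a stereocentre, bearing its hydrogen atom and the ester group within the ring. C5 bears the bromine atom and C6 the hydrogen atom, at the two ends of the ring's carbon-carbon double bond. N1 and N2 bear no substituent and no formal charge.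

B3LYP-D3(BJ)/def2-SVP, gas phase, for energies, geometries and harmonic frequencies alike; in this class two molecules meet at the saddle point, and both barriers count from the separated molecules. Vibrations keep half a quantum each even at absolute zero: the zero-point energy; its change on the way to the saddle point goes into the barrier. This reaction's barrier: 14.5 kcal/mol in electronic energy, 15.3 kcal/mol with zero-point energy; the correction is +0.8 kcal/mol. In the 227 reactions counted for this class the median correction is +0.8 kcal/mol, four in five from +0.5 kcal/mol to +1.2 kcal/mol. For a further reaction of the class: its electronic barrier plus 0.8 kcal/mol, margin 0.4 kcal/mol: enough in at least four of five counted reactions. Here: 15.3 kcal/mol by the sum, 15.3 kcal/mol by the calculation: 0.0 kcal/mol apart, inside the margin.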